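Which bonds have to be made and broken in `C[Si](C)(C)[CH:4]=[N+:5]=[N-:8].FC(F)(F)[C:1]#[CH:9]>>C[Si](C)(C)[C@@H:4]1[N:5]=[N:8][CH:9]=[C:1]1C(F)(F)F`? Read the labels and you find two bonds that form, C4-C1 and N8-C9, and none drawn as breaking outright. As drawn, from left to right, this step is a 1,3-dipolar cycloaddition of a diazo compound to an alkyne.

Take the two molecules in turn. What does the left one bring? In `C[Si](C)(C)[CH:4]=[N+:5]=[N-:8]` you have a chain of three atoms, C4, N5 and N8, with a double bond from C4 to N5 and another from N5 to N8. N5 carries the formal plus charge, N8 the formal minus charge. C4 bears one hydrogen and a trimethylsilyl group, bound to C4 through its silicon. Now the partner, `FC(F)(F)[C:1]#[CH:9]`. Here C1 and C9 are joined by a triple bond. C9 is the terminal carbon and bears one hydrogen, and C1 bears the trifluoromethyl group. Each molecule therefore has its substituent directly on a reacting atom: the silyl group on C4, the trifluoromethyl group on C1.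

Which ends meet? C4 joins C1, and the two substituted carbons become neighbours. N8, the terminal nitrogen, joins C9, the carbon with the hydrogen. That gives you the product, `C[Si](C)(C)[C@@H:4]1[N:5]=[N:8][CH:9]=[C:1]1C(F)(F)F`.

What becomes of the remaining bonds? C4-N5 drops to a single bond. C1-C9, triple on the left, is drawn as a double bond on the right. N5-N8 is drawn double on both sides, while the formal charges on N5 and N8 are gone from the product.

Now walk round the product: C4, N5, N8, C9, C1 and back to C4. The drawn product is a ring of five atoms, with its two double bonds between N5 and N8 and between C9 and C1. C4 is the ring atom with no double bond, and it keeps its hydrogen and its silyl group. It is drawn with a defined configuration. C1 keeps the trifluoromethyl group and C9 its hydrogen.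

And at the saddle point? There the reacting atoms form a ring of five atoms. How far have the two forming bonds come at that point, and where does this step stand among its like?

At B3LYP-D3(BJ)/def2-SVP in the gas phase: electronic energies, counted from the complex of the two partners; a bond's progress is the share made of its change in Wiberg bond order between the path's two ends. 13.2 kcal/mol is the barrier, -55.6 kcal/mol the reaction energy. At the saddle point C4-C1 measures 2.26 Å (bond order 0.30) and N8-C9 measures 2.29 Å (bond order 0.28). There the two forming bonds have come 25% of their way on the mean; in its class, 233 steps computed alike, the median is 27% and eight of ten lie between 23% and 30%: this step lies inside that span. Up to a reaction energy of -44.0 kcal/mol, their median, these steps make up the more downhill half, with saddle points at a median of 25%; the other half at 28%: in this class the bonds have come less far at the saddle points of the more downhill steps; this step is of the more downhill half. Beside two other classes computed alike, from the most downhill on, each with its median reaction energy and the median of how far the bonds have come at its saddle points: this step's own class, 233 steps: -44.0 kcal/mol, 27%; 195 steps of the kind a rearrangement of an isocyanide to a nitrile: -19.3 kcal/mol, 61%; 34 steps of the kind a [2+2] cycloreversion of a beta-lactam to an alkene and an isocyanate: +13.8 kcal/mol, 66%. Eight of ten or more of the steps of this step's class keep within 4 points of its median; allow for as much on a next step of the class; less far the more downhill that next step is.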